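How much of the new ring exists when this pair reaches its saddle point? I start from the drawing: `C/[N+:9]([CH2-:4])=[CH:6]/C.COC[N:7]=[CH2:5]>>COC[N:7]1[CH2:4][N:9](C)[C@@H:6](C)[CH2:5]1`. The step drawn here, read from left to right, is a 1,3-dipolar cycloaddition of an azomethine ylide to an imine. I sort the atoms: partner A is `[CH2-:4]/[N+:9](C)=[CH:6]\C`, which bears C4, C6 and N9, and partner B is `[CH2:5]=[N:7]COC`, which bears C5 and N7.

I read partner A now. C4 is a methylene end and carries the formal minus charge. N9 carries the formal plus charge and a methyl group. C6 bears a methyl group and is drawn double to N9. Now partner B. C5 is a methylene end, drawn double to N7. N7 bears the methoxymethyl group.

Next, the bonds. Two bonds form: C6-C5 and C4-N7. C6-N9 drops to a single bond. C5-N7 drops to a single bond. The product is a ring of five atoms: N7, C4, N9, C6 and C5. That leaves me with four questions. How long are the new bonds at the saddle point? Which partner gives electrons? How high is the climb? Where does the step end?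

I go to the saddle point. The calculation finds a single imaginary frequency of 260i cm-1. The path has a single stage. The reacting atoms form a ring of five atoms there, in the endo shape. The optimised structure has lengths of 2.24 Å for C6-C5 and 2.47 Å for C4-N7 at the transition state. For comparison, the finished ring has C6-C5 at 1.54 Å at the product end of the path and C4-N7 at 1.46 Å.

I need a measure of progress. By bond order is meant the Wiberg bond order in the IAO basis, by charge the IAO charge. C6-C5 stands at 33% of its change in bond order at the transition state, and C4-N7 stands at 20% of its change in bond order. That brings me to my opening question. The two forming bonds have made 26% of their change in bond order on average. The saddle point is early. Inside the partners I find a C6-N9 bond order of 1.21 at the transition state, a C5-N7 bond order of 1.60 and a C4-N9 bond order of 1.42.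

Which partner gives electrons? I need energies now. Energies are given in electronic energy at B3LYP-D3(BJ)/def2-SVP in the gas phase and a barrier is counted from the separated molecules, unless something else is named. I compare the two orbital pairings. The gap from the HOMO of partner A to the LUMO of partner B, 3.5 eV, is smaller than the gap from the HOMO of partner B to the LUMO of partner A, 7.1 eV. I check the charge itself: partner A has given up 0.25 e of charge at the transition state, and partner B has taken up 0.25 e of charge at the transition state. I take the two atoms of one new bond. C4 has a charge of -0.37 e on C4 at the reactant end of the path, beside a charge of -0.22 e on C4 at the transition state. N7 has a charge of -0.29 e on N7 at the reactant end of the path, beside a charge of -0.37 e on N7 at the transition state.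

How high is the climb? The saddle point comes with a barrier of -4.6 kcal/mol above the separated molecules, in electronic energy at B3LYP-D3(BJ)/def2-SVP in the gas phase. Counted from the complex of the two partners the barrier in electronic energy at B3LYP-D3(BJ)/def2-SVP in the gas phase is 8.3 kcal/mol higher than counted from the separated molecules. The depth of the complex is no sharp number here: in a double-zeta basis close partners borrow each other's basis functions, and that lowers both the complex and the transition state by a few kcal/mol against the separated molecules. What the bound pair has to pay is a barrier of 3.7 kcal/mol above the complex of the two partners, in electronic energy at B3LYP-D3(BJ)/def2-SVP in the gas phase. Counted from the separated molecules this barrier is negative: the two first bind to the complex, and the saddle point still lies below where they started.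

What does each partner pay for its new shape? Partner A needs 10.1 kcal/mol of electronic energy to distort partner A into its transition-state shape at B3LYP-D3(BJ)/def2-SVP in the gas phase. Partner B needs 7.5 kcal/mol of electronic energy to distort partner B into its transition-state shape at B3LYP-D3(BJ)/def2-SVP in the gas phase. Against that stands an electronic interaction energy of -22.1 kcal/mol between the two distorted partners at the transition state at B3LYP-D3(BJ)/def2-SVP in the gas phase.

Where does the step end? It ends with a reaction energy that comes to -60.7 kcal/mol between the separate, relaxed molecules of the two sides, in electronic energy at B3LYP-D3(BJ)/def2-SVP in the gas phase.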